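Which bonds have to be made and which lost in `[F:5][C:1][F:2].CC[C:9]#[C:6]CC#N>>CC[C:9]1=[C:6](CC#N)[C@:1]1([F:5])[F:2]`, and what stands at the reacting atoms? C1-C9 and C1-C6 have to be made, and no bond between labelled atoms is drawn as lost outright. The link between C9 and C6 is drawn as a triple bond on the reactant side and as a double bond on the product side. The step drawn here, read from left to right, is an addition of a singlet carbene to an alkyne (a cyclopropene forms). One reactant, `[F:5][C:1][F:2]`, is difluorocarbene: C1 is bonded to F5 and F2 and to no other atom. The other reactant, `CC[C:9]#[C:6]CC#N`, is an alkyne whose triple bond lies inside the carbon chain, between C9 and C6. C9 bears an ethyl group. C6 bears a cyanomethyl group, a methylene carbon that carries the cyano group. Neither C9 nor C6 bears hydrogen, and no formal charge is drawn on either side of the step. The product is `CC[C:9]1=[C:6](CC#N)[C:1]1([F:5])[F:2]`, and it holds a three-membered ring. The atoms of that ring are C1, C6 and C9. C1 in the product has four bonds, to C9, C6, F5 and F2. One set of geometries, optimised at B3LYP-D3(BJ)/def2-SVP, serves both levels; the energies are electronic, in the gas phase; by reaction energy is meant the difference between the separate, relaxed molecules of the two sides. This step's reaction energy reads -58.7 kcal/mol at B3LYP-D3(BJ)/def2-SVP and -52.3 kcal/mol at ωB97M-V/def2-TZVP; the shift is +6.4 kcal/mol. Over 239 counted steps of this class, shifts run from +5.0 kcal/mol to +7.3 kcal/mol in eight cases of ten, with a median of +6.1 kcal/mol; this step is among those counted and lies inside that span. On a further step of the class, its reaction energy at B3LYP-D3(BJ)/def2-SVP plus 6.1 kcal/mol stands for the one at ωB97M-V/def2-TZVP, allowing 1.2 kcal/mol (how far that span reaches from its median); what the margin covers is the shift's spread among the counted steps, not the error of either level. Applied to this step, the rule turns -58.7 kcal/mol into -52.6 kcal/mol (plus 6.1 kcal/mol); the value computed at ωB97M-V/def2-TZVP is -52.3 kcal/mol, 0.3 kcal/mol away, inside the margin.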